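Question: for the loss of carbon monoxide from `C/[C:2](=N/O)[C:5](=[O:1])[NH:8]C`, how high is the barrier, and by how much does the number differ between the levels applied to it?

Answer. Read the drawn structure of the reactant. The carbonyl carbon C5 carries the oxygen O1 and stands between two neighbours. One is C2, the oxime carbon, which also bears a methyl group and the double bond to the nitrogen that holds the hydroxyl group. The other is N8, the amide nitrogen, which bears a hydrogen and a methyl group. The products are `[O+:1]#[C-:5]` and `C/[C:2](=N/O)[NH:8]C`. In the second product N8 is bonded directly to C2, and C5 is gone from between them. The bookkeeping is then plain: C5-C2 breaks, N8-C5 breaks, and N8-C2 forms. C5 leaves with O1, and the carbon-oxygen bond, drawn double in the amide, is drawn triple in the carbon monoxide.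

At the saddle point C2, C5 and N8 make up a three-membered ring of reacting atoms, and the bond C5-O1 lies outside that ring.

Two questions are open. How high does this extrusion stand above the amide? How far does the answer depend on the level that evaluates the energy, when the saddle point and the minima on both sides are kept as optimised at the geometry's own level and every other level is a single point on them?

The convention comes before any energy: barriers are counted from the minimum at the reactant end of the path; unless something else is named they are given in electronic energy, in the gas phase, at B3LYP-D3(BJ)/def2-SVP.

For the climb itself, the barrier in electronic energy above the minimum at the reactant end of the path in the gas phase, always with the saddle point and the minima on both sides as optimised at B3LYP-D3(BJ)/def2-SVP, comes to 86.9 kcal/mol at B3LYP-D3(BJ)/def2-SVP, 87.9 kcal/mol at B3LYP/def2-SVP and 87.2 kcal/mol at ωB97M-V/def2-TZVP.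

The geometry's own level also yields a reaction energy of 24.2 kcal/mol in electronic energy between the minima at the two ends of the path at B3LYP-D3(BJ)/def2-SVP in the gas phase.

With the dispersion term left off and the basis set kept, the calculation finds a reaction energy of 24.6 kcal/mol in electronic energy between the minima at the two ends of the path at B3LYP/def2-SVP//B3LYP-D3(BJ)/def2-SVP in the gas phase.

The remaining level has another functional and another basis set, and its single points return a reaction energy of 15.7 kcal/mol in electronic energy between the minima at the two ends of the path at ωB97M-V/def2-TZVP//B3LYP-D3(BJ)/def2-SVP in the gas phase.

As for the shift of the barrier against the geometry's own level, going from B3LYP-D3(BJ)/def2-SVP to ωB97M-V/def2-TZVP//B3LYP-D3(BJ)/def2-SVP, in electronic energy in the gas phase, moves the barrier, counted from the minimum at the reactant end of the path, by 0.4 kcal/mol, which counts as about the same.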